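`FC(F)(F)[C:3]#[N+:8][O-:2].C[C@H](Br)[CH:1]=[O:7]`

A trifluoromethyl group sits on C3, the carbon of the nitrile oxide, and a carbon bearing bromine, a methyl group and a hydrogen sits next to C1, the carbonyl carbon of the aldehyde: `FC(F)(F)[C:3]#[N+:8][O-:2].C[C@H](Br)[CH:1]=[O:7]>>C[C@H](Br)[C@@H:1]1[O:2][N:8]=[C:3](C(F)(F)F)[O:7]1`. The step drawn here, read from left to right, is a 1,3-dipolar cycloaddition of a nitrile oxide to a carbonyl group. In the nitrile oxide, C3 is triply bonded to N8, which carries a formal positive charge and is singly bonded to O2, which carries a formal negative charge. In the aldehyde, C1 bears one hydrogen and is doubly bonded to O7. Two bonds form: C3-O7 joins the nitrile oxide carbon to the carbonyl oxygen, and O2-C1 joins the nitrile oxide oxygen to the carbonyl carbon. C3-N8 drops to a double bond, and O7-C1 drops to a single bond. The product contains a new five-membered ring of C1, O2, N8, C3 and O7. In it, C1 is a stereocentre bearing O2, O7, a hydrogen and the bromine-bearing carbon, C3 bears O7 and the trifluoromethyl group, and N8 and O2 carry no formal charge. Electronic energies in the gas phase, barriers from the separated molecules; both levels on geometries from B3LYP-D3(BJ)/def2-SVP. This step's barrier is 12.0 kcal/mol at B3LYP-D3(BJ)/def2-SVP and 14.2 kcal/mol at B3LYP-D3(BJ)/def2-TZVP: it moves by +2.2 kcal/mol. That move has a median of +2.7 kcal/mol in its class (69 steps computed alike) and runs from +1.6 kcal/mol to +3.6 kcal/mol in eight of ten: this step lies inside that span. For a next step computed alike expect the barrier at B3LYP-D3(BJ)/def2-TZVP within 1.1 kcal/mol of its barrier at B3LYP-D3(BJ)/def2-SVP plus the class's median: the sum lay that near in eight of ten or more of the steps counted. Left as it stands, this step's 12.0 kcal/mol at B3LYP-D3(BJ)/def2-SVP lies 2.2 kcal/mol from its barrier at B3LYP-D3(BJ)/def2-TZVP; once the median is added the distance is 0.5 kcal/mol (the sum: 14.7 kcal/mol): within the allowance. This step is one of the 69 steps counted.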